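Here is the structure on our board: `c1[cH:2][c:6]([c:9]([CH2:3]c2c(C)cccc2C)cc1)-[c:1]1[c:8]2[cH:5]c([nH]c2c(=O)n([cH:4]1)C)C(NCC)=O`. We begin at the ethyl group, step across the amide nitrogen to its carbonyl, and arrive at a pyrrole carbon beside the pyrrole nitrogen, which keeps its hydrogen. That pyrrole is fused to a pyridone, and we walk past the ring carbonyl and the methylated nitrogen, reach C4, and step on to C1. From there the moving bond, C1-C6, leads us to a benzene ring that carries a dimethylphenyl group through a methylene link. The motion is the passage of two joined aromatic rings through one plane. Next to the axis, C9 bears a methylene carbon, C2 bears a hydrogen, C8 belongs to a fused ring and C4 bears a hydrogen. The source of both energies and geometries is the neural network potential OrbMol v2. Going through the plane brings C8 past C2 and C4 past C9. A second flat form, C8 beside C9, was left out.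

The forecaster judged that this passage paired the flanks sensibly, with the methylene on C9 meeting H4 and H5 on the C8 side meeting H2. The fused pyrrole ring was taken to splay H5 away from the bond, making it milder than a true peri hydrogen. The main cost was placed on a methylene sliding past a lone hydrogen, as in an ortho-methylbiaryl, with a modest extra from the H5 to H2 contact and from lost relaxation. The dimethylphenyl group was pictured swinging perpendicular to its neighbouring ring and pointing away, adding little. The forecaster also allowed for splaying of the angles at C9 and C1, slight buckling of the rings, and some conjugation gained near planarity to offset a small part of the cost. The start was pictured as strongly twisted, perhaps a little further because of the ortho substituent and possible contact between the pendant ring and the bicycle.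

Now we put the calculated results beside that forecast. The zero is the starting form, with gas-phase electronic energy. We read off a 14.6 kcal/mol barrier. The path started from a single starting conformer. The guess for the barrier, 9.5 kcal/mol, came out 5.1 kcal/mol too low. End minus start is 0.2 kcal/mol, too little to call one the lower.

Next we look at how the ring planes move. At the top of the barrier the angle between the two ring planes comes to 0°; it is about 70° in the starting form and about 70° in the final form. The guess for the twist at the start, 62°, lay about 8° too narrow. At the top of the barrier the torsion angle C8-C1-C6-C9 comes to 180°.

We then walk along both edges of the passage. On the edge where C8 faces C2, the closest contact at the top of the barrier is H5···H2 at 1.70 Å. On the edge where C4 faces C9, the closest contact at the top of the barrier is H4···H3 at 1.86 Å.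

Finally we return to the bond we started from. In the starting form C1-C6 is 1.49 Å, at the top of the barrier 1.50 Å, in the final form 1.49 Å. In the starting form the angle C4-C1-C6 is 123°, at the top of the barrier 122°, in the final form 122°. The potential mimics ωB97M-V with def2-TZVPD.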